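`CC(=O)[C:9]#[N+:1][O-:8].c1coc([C:4]#[N:5])n1`

What exactly happens, bond by bond, when these two molecules close a new ring?

Keep your eye on a ring of five atoms: C9, N1 and O8 come from `CC(=O)[C:9]#[N+:1][O-:8]`, and C4 and N5 from `c1coc([C:4]#[N:5])n1`. The step as drawn is `CC(=O)[C:9]#[N+:1][O-:8].c1coc([C:4]#[N:5])n1>>CC(=O)[c:9]1[n:1][o:8][c:4](-c2ncco2)[n:5]1`. The step drawn here, read from left to right, is a 1,3-dipolar cycloaddition of a nitrile oxide to a nitrile.

Read the left side atom by atom. C9 carries the acetyl group and is drawn with a triple bond to N1; N1 bears a positive formal charge and is bonded to O8, which bears a negative one. In the second molecule C4 is drawn with a triple bond to N5, and on its other side C4 is attached to a five-membered ring that holds one oxygen and one nitrogen. That ring is drawn unchanged on the right. There C9 still carries its acetyl group, C4 still carries that five-membered ring, and going round the new ring one meets C9, N1, O8, C4, N5 and then C9 again. Two bonds form: C9-N5 joins the carbon end of the first molecule to the nitrogen of the second, and O8-C4 joins its oxygen to the carbon of the second. C9-N1 and N5-C4, drawn triple on the left, are ring bonds on the right.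

To follow the path, two conventions come in. Energies are given in electronic energy at B3LYP-D3(BJ)/def2-SVP in the gas phase, unless something else is named, and a barrier is counted from the complex of the two partners. Also, the bond orders are of Wiberg's kind, in the IAO basis and the charges are IAO charges.

The atoms to look at are C9 and N5, then O8 and C4. 3% into the stretch of the path in which the bonds change, the electronic energy at B3LYP-D3(BJ)/def2-SVP in the gas phase stands at 10.7 kcal/mol above the complex of the two partners; C9-N5 is 2.35 Å long (bond order 0.08), O8-C4 is 2.56 Å long (0.06).

How high is the top of the path? The calculation finds a 16.5 kcal/mol barrier in electronic energy above the complex of the two partners at B3LYP-D3(BJ)/def2-SVP in the gas phase. A second calculation yields an 18.9 kcal/mol barrier in electronic energy above the complex of the two partners at ωB97M-V/def2-TZVP//B3LYP-D3(BJ)/def2-SVP in the gas phase.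

Where on the path does that top lie? The transition state lies at 32% of the stretch of the path in which the bonds change.

Now the two forming bonds, C9-N5 and O8-C4. Do they change together or one after the other? Along the path C9-N5 changes before O8-C4. At which points of the stretch does each reach the middle of its change? C9-N5 reaches half of its change at 48% of the stretch of the path in which the bonds change, and O8-C4 reaches half of its change at 67% of that stretch. Along the path the bonds change in one stage.

Look again at C9-N5 and O8-C4: 97% into the stretch of the path in which the bonds change, the electronic energy at B3LYP-D3(BJ)/def2-SVP in the gas phase stands at 35.3 kcal/mol below the complex of the two partners; C9-N5 is 1.41 Å long (bond order 1.19), O8-C4 is 1.47 Å long (1.01). At 97% of that stretch the path is not yet at its end: the energy there lies 11.7 kcal/mol above the minimum at the product end of the path. The step has a -47.0 kcal/mol reaction energy in electronic energy between the minima at the two ends of the path at B3LYP-D3(BJ)/def2-SVP in the gas phase.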